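`CC[C:4]#[N+:5][O-:9].CS(=O)(=O)/[CH:2]=[CH:6]/C`

Question: trace this step along its path from the reactant end to the product end, and say where its transition state lies and how high its barrier stands.

Answer: five atoms make up the ring in which the bonds change, C4, N5 and O9 from one molecule and C2 and C6 from the other. The reaction as drawn is `CC[C:4]#[N+:5][O-:9].CS(=O)(=O)/[CH:2]=[CH:6]/C>>CC[C:4]1=[N:5][O:9][C@@H:2](S(C)(=O)=O)[C@@H:6]1C`. The step drawn here, read from left to right, is a 1,3-dipolar cycloaddition of a nitrile oxide to an alkene.

On the left, `CC[C:4]#[N+:5][O-:9]` carries an ethyl group on C4; C4 is triply bonded to N5, N5 bears the positive charge, and O9 on N5 bears the negative charge. The partner `CS(=O)(=O)/[CH:2]=[CH:6]/C` has a double bond between C2 and C6, with the methylsulfonyl group on C2 and a methyl group on C6. Two bonds form, C4-C6 and O9-C2, and these two close the ring. C6-C2 drops to a single bond, and C4 stands double bonded to N5 in `CC[C:4]1=[N:5][O:9][C@@H:2](S(C)(=O)=O)[C@@H:6]1C`. The new ring keeps the ethyl group on C4, the methyl group on C6 and the methylsulfonyl group on C2.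

Two conventions apply from here on. Unless something else is named, barriers are counted from the complex of the two partners and given in electronic energy, in the gas phase, at B3LYP-D3(BJ)/def2-SVP. Bond orders are Wiberg bond orders in the IAO basis.

The atoms to look at on the climb are the two pairs that become bonded, C4 with C6 and O9 with C2. 26% into the stretch of the path in which the bonds change, the electronic energy at B3LYP-D3(BJ)/def2-SVP in the gas phase stands at 17.3 kcal/mol above the complex of the two partners; C4-C6 is 2.22 Å long (bond order 0.23), O9-C2 is 2.39 Å long (0.16).

Where does the transition state lie? The transition state comes at 34% of the stretch of the path in which the bonds change. How far have the two forming bonds come there? The two forming bonds have made 29% of their change in bond order at the transition state, on average: by that measure (under 40% early, over 60% late) it is early; where it lies on the way, in per cent of the stretch, is another measure. How high does the transition state stand? The calculation gives a barrier of 18.0 kcal/mol at B3LYP-D3(BJ)/def2-SVP in the gas phase, in electronic energy, above the complex of the two partners. Beside that number stands a barrier of 20.8 kcal/mol at ωB97M-V/def2-TZVP//B3LYP-D3(BJ)/def2-SVP in the gas phase, in electronic energy, above the complex of the two partners. Along the path the bonds change in one stage.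

On the far side of the transition state, the bonds to look at are C4-C6 and O9-C2 again. 74% into the stretch of the path in which the bonds change, the electronic energy at B3LYP-D3(BJ)/def2-SVP in the gas phase stands at 3.6 kcal/mol below the complex of the two partners; C4-C6 is 1.62 Å long (bond order 0.88), O9-C2 is 1.94 Å long (0.66). At 74% of that stretch the path is not yet at its end: the energy there lies 29.9 kcal/mol above the minimum at the product end of the path. The step carries a reaction energy of -33.5 kcal/mol at B3LYP-D3(BJ)/def2-SVP in the gas phase, in electronic energy, between the minima at the two ends of the path. With the geometries unchanged, a better level, ωB97M-V/def2-TZVP, gives this step a reaction energy of -40.8 kcal/mol.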